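The forecaster could see the structures, the bonds that change, the level and the medium. It could see no number of the calculation. I begin where it began, with the reaction as drawn: `C[CH:3](C)[CH:1](N)[C:9](N)(O)[OH:2]>>C[CH:3](C)[C:9](N)(O)[CH:1](N)[OH:2]`.

I read the reactant. C1 carries an amino group and holds C3, the central carbon of the isopropyl group. C9 carries an amino group, a hydroxyl group and O2, the oxygen of a second hydroxyl group. Now the product. C3 stands on C9, and O2 stands on C1. C9-C3 forms and C1-O2 forms. C1-C3 breaks and C9-O2 breaks. That gives two bonds formed and two broken. The ring of the transition state has four atoms: C1, C3, C9 and O2.

Now the forecast. The forecaster pictured C3 and O2 trading places between C1 and C9 in one move. It reasoned that lone pairs on the amino and hydroxyl groups of C9 should feed positive character there once O2 loosens. It argued that the amino group on C1 should do the same once C3 loosens. The forecaster judged an alkyl bridge to be a poor support for a three-centre bond. It thought four-centre shifts of saturated carbons very costly, and it concluded that lone-pair donation would only trim the cost. From that the forecaster inferred a figure for the barrier. It reasoned that reactant and product should lie close in energy, and it concluded that the transition state should be central. The forecaster expected C1-C3 and C9-C3 to be stretched to similar lengths, and it guessed the forming bond to be slightly longer.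

Now the calculation, one thing at a time. I start at the saddle point. It has a single imaginary frequency of 723i cm-1. I need its height next. Barriers are counted from the minimum at the reactant end of the path; unless something else is named they are given in electronic energy, in the gas phase, at ωB97M-V/def2-TZVP//B3LYP-D3(BJ)/def2-SVP. The climb comes out as a barrier of 99.3 kcal/mol in electronic energy above the minimum at the reactant end of the path at ωB97M-V/def2-TZVP//B3LYP-D3(BJ)/def2-SVP in the gas phase. The blind forecast of 45.0 kcal/mol for the barrier in electronic energy above the minimum at the reactant end of the path at ωB97M-V/def2-TZVP//B3LYP-D3(BJ)/def2-SVP in the gas phase lies 54.3 kcal/mol under the calculated value. The step as a whole carries a 1.5 kcal/mol reaction energy in electronic energy between the minima at the two ends of the path at ωB97M-V/def2-TZVP//B3LYP-D3(BJ)/def2-SVP in the gas phase.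

I turn to geometry, and I take the bond that breaks. The drawn reactant gives the starting value, C1-C3 at 1.55 Å at the reactant end of the path. The optimised saddle structure has C1-C3 at 2.18 Å at the transition state. The forecast of 2.05 Å for C1-C3 is 0.13 Å shorter than the calculated value and counts as a hit.

The new carbon-carbon bond is my next stop. The same structure has C9-C3 at 2.39 Å. The forecast of 2.15 Å for C9-C3 is 0.24 Å shorter than the calculated value. Its goal is C9-C3 at 1.55 Å at the product end of the path.

O2 is still open. Its starting value is C9-O2 at 1.42 Å at the reactant end of the path. The saddle structure holds C9-O2 at 2.38 Å at the transition state beside C1-O2 at 2.01 Å. Its goal is C1-O2 at 1.42 Å at the product end of the path.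

Lengths alone leave the bonding open, so I move to electrons. Bond orders are Wiberg bond orders in the IAO basis and charges are IAO charges, at B3LYP-D3(BJ)/def2-SVP. The bond order of C9-O2 at the transition state, 0.07, is smaller than that of C1-C3, 0.36. The bond order of C1-O2 at the transition state, 0.32, is larger than that of C9-C3, 0.21.

Next I check the atoms. The oxygen has a charge of -0.56 e on O2 at the reactant end of the path and a charge of -0.83 e on O2 at the transition state. The migrating carbon has a charge of -0.08 e on C3 at the reactant end of the path and a charge of -0.19 e on C3 at the transition state.

What about the motion over the saddle? C1-O2 makes up 44% of the stretching of the four forming and breaking bonds in the imaginary mode. C1-C3 makes up 38% of the stretching of the four forming and breaking bonds in the imaginary mode.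

And the course of the change? Along the path the bonds change in one stage. Along the path C1-C3 lags behind C9-O2. I take the four bonds one by one. C9-O2 has covered 95% of the way to its product bond order at the transition state. C1-C3 has covered 64% of the way to its product bond order. C1-O2 has covered 32% of the way to its product bond order. C9-C3 has covered 22% of the way to its product bond order. On average the four forming and breaking bonds stand at 53% of their change in bond order.

Where on the path does this saddle point stand? The blind forecast that the transition state would be central holds: this is a central transition state.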